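`CC(=O)/[CH:3]=[N+:4](/C)[O-:1].FC(F)(F)[C:8]#[CH:2]`

The bonds to be made, C3-C8 and O1-C2, and any to be broken are read from the labels of this reaction: `CC(=O)/[CH:3]=[N+:4](/C)[O-:1].FC(F)(F)[C:8]#[CH:2]>>CC(=O)[C@@H:3]1[N:4](C)[O:1][CH:2]=[C:8]1C(F)(F)F`. As drawn, from left to right, this step is a 1,3-dipolar cycloaddition of a nitrone to an alkyne.

The left side holds two molecules. One is the nitrone: C3 is doubly bonded to N4, N4 carries the positive formal charge, and O1, bonded to N4, carries the negative one. An acetyl group stands on C3, and a methyl group stands on N4. The other molecule is a terminal alkyne, trifluoromethylacetylene: C2 carries a hydrogen, and C8 carries the trifluoromethyl group.

The right side holds one molecule, built on a five-membered ring of three carbons, one nitrogen and one oxygen. The new bond C3-C8 joins the carbon bearing the acetyl group to the carbon bearing the trifluoromethyl group. The new bond O1-C2 joins the nitrone oxygen to the alkyne carbon bearing the hydrogen. C3-N4 drops to a single bond. C8-C2, a triple bond in the alkyne, is a double bond in the product. No pair of atoms bonded on the left stands apart on the right, so the drawing shows no bond broken outright. The formal charges on N4 and O1 are gone from the product. C3 is a stereocentre there, drawn in one configuration.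

Energies, geometries and harmonic frequencies alike come from B3LYP-D3(BJ)/def2-SVP, gas phase; in this class two molecules become one; the two reaction energies told here are taken between the separate, relaxed molecules of the two sides, as the product side's energy less the reactant side's. For this step the calculation gives a reaction energy of -54.7 kcal/mol in electronic energy and of -51.3 kcal/mol with zero-point energy: its correction is +3.4 kcal/mol. Zero-point energy is what vibrations hold even at absolute zero; where two molecules join, part of their translation and rotation turns into new vibrations, which add to the product side's zero-point energy. Across all classes, over 22,029 computed steps in which two molecules become one (none larger than 28 non-hydrogen atoms), the median correction is +4.5 kcal/mol, four in five from +3.4 kcal/mol to +5.6 kcal/mol; a step of an unknown class can go by this: add 4.5 kcal/mol to its electronic reaction energy, give or take 1.1 kcal/mol. That margin comes from the classes counted, most of them cycloadditions, and holds less often outside them. Within the class, over 424 counted steps, the correction has its median at +3.9 kcal/mol; +3.3 kcal/mol to +4.3 kcal/mol holds four of five; this step's own correction lies inside that range. To estimate the reaction energy with zero-point energy of a further step of this class, add 3.9 kcal/mol to its electronic reaction energy and allow 0.6 kcal/mol, that range's farthest reach from its median; such a margin covers the correction alone and says nothing of how accurate either reaction energy is. For this step the count of molecules alone leads to -50.2 kcal/mol, the calculation to -51.3 kcal/mol: a gap of 1.1 kcal/mol, inside the count's margin of 1.1 kcal/mol. The class's rule on this step: -54.7 kcal/mol plus 3.9 kcal/mol gives -50.8 kcal/mol, 0.5 kcal/mol from the computed -51.3 kcal/mol, inside the class's margin of 0.6 kcal/mol; here the class's rule comes nearer.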